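The forecaster could see two drawn molecules, the product, and the list of bonds that change; it could see no energy, no length and no optimised geometry. The whole step is `C=[C:9](C)[CH:8]=O.N[CH:2]=[O:7]>>C=[C:9](C)[C@@H:2](N)[O:7][CH:8]=O`. To fix the names, partner A is `C=[C:9](C)[CH:8]=O`, which bears C8 and C9, and partner B is `N[CH:2]=[O:7]`, which bears C2 and O7. Reading the drawings, C9 carries a methyl group, a methylene end and the formyl carbon C8. In the product C9 is tied to C2, and the formyl group now hangs on O7. Two bonds form, C9-C2 and C8-O7, and one breaks, C9-C8. The four reacting atoms C9, C8, O7 and C2 make up a ring of four atoms at the transition state.

From that picture the forecaster reasoned that nothing in the substituents would help. It thought that the migrating formyl carbon would have to bridge between its old and its new neighbour with poor overlap. In the forecaster's view the amino group should make the amide carbon a reluctant partner, and the alkene carbon was thought to have no wish to attack anything. The forecaster judged that the product would offer no great payoff in energy. A four-centre exchange of this sort was therefore expected to have a very high barrier. On geometry, the forecaster pictured a central transition state, in which both new bonds would be partly made and the old one partly broken. It reasoned that the new bond to oxygen should be the shorter of the two forming bonds, since oxygen was thought to be the smaller atom and the transfer of the formyl group was expected to run ahead of the attack on the alkene carbon.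

Now to the geometry of the saddle point, taking the carbon-carbon contact as the starting item. The optimised structure has a C9-C2 distance of 2.06 Å at the transition state, against a C9-C2 distance of 1.52 Å at the product end of the path. The blind forecast of 2.15 Å for C9-C2 at the transition state was 0.09 Å too long, which counts as a hit. The formyl carbon and the amide oxygen come next: here the calculation finds a C8-O7 distance of 1.56 Å, set beside a C8-O7 distance of 1.33 Å at the product end of the path. For this contact, the blind forecast of 1.90 Å for C8-O7 at the transition state was 0.34 Å too long. The bond that has to go shows a C9-C8 distance of 1.93 Å, and it started from a C9-C8 distance of 1.48 Å at the reactant end of the path.

How far has each bond come in terms of bonding, as opposed to distance? A word on definitions: charges are IAO charges and bond orders are Wiberg bond orders in the IAO basis, at B3LYP-D3(BJ)/def2-SVP. On that footing C9-C2 has covered 37% of the way to its product bond order at the transition state, and C8-O7 has covered 57% of the way to its product bond order. For the old bond, C9-C8 has covered 55% of the way to its product bond order. Over the set, the three forming and breaking bonds have made 50% of their change in bond order on average. Regarding where the saddle point lies along the way, the blind forecast that the transition state would be central holds: the transition state is central.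

That leaves the price of getting there. As a convention, barriers are counted from the separated molecules; unless something else is named they are given in electronic energy, in the gas phase, at ωB97M-V/def2-TZVP//B3LYP-D3(BJ)/def2-SVP. Splitting the cost between the two molecules at the geometry level, the 53.2 kcal/mol of electronic energy to distort partner A, the 17.7 kcal/mol of electronic energy to distort partner B and the electronic interaction energy of -10.2 kcal/mol between them add up to the barrier of 60.7 kcal/mol in electronic energy above the separated molecules at B3LYP-D3(BJ)/def2-SVP in the gas phase. In the comparison of the two molecules, the electronic distortion energy of partner A at B3LYP-D3(BJ)/def2-SVP in the gas phase, 53.2 kcal/mol, is larger than that of partner B, 17.7 kcal/mol. With the energies refined, the computed result is a barrier in electronic energy above the separated molecules at ωB97M-V/def2-TZVP//B3LYP-D3(BJ)/def2-SVP in the gas phase that comes to 63.6 kcal/mol. Against that figure, the blind forecast of 58.0 kcal/mol for the barrier in electronic energy above the separated molecules at ωB97M-V/def2-TZVP//B3LYP-D3(BJ)/def2-SVP in the gas phase was 5.6 kcal/mol too low.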